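Student: In `C[C:9](=O)[CH:5](C[C:2](O)=[O:1])[OH:6]>>C[C:9](=O)[C:2](O)(C[CH:5]=[O:6])[OH:1]`, which atoms are involved when C2-C9 and O1-H6 are made and C9-C5 and O6-H6 are broken?

Tutor: A carbon-carbon bond forms, a hydrogen-oxygen bond forms, a carbon-carbon bond breaks, a hydrogen-oxygen bond breaks, a carbon-oxygen single bond becomes a double bond and a carbon-oxygen double bond becomes a single bond: this pattern the step shares with the other members of its class, steps that start from one molecule, all from two public data sets, all recomputed at one level. Of a structure only the changing bonds, and which of them have an atom in common, decide on membership; 10 non-hydrogen atoms is the largest member's size. Let us take the reactant atom by atom. It is a carboxylic acid on a chain of five carbons. C2 is the acid carbon: it carries the doubly bonded O1 and a hydroxyl group, and a methylene group links it to C5. C5 bears one hydrogen, the hydroxyl group made up of O6 and H6, and an acetyl group. C9 is the carbonyl carbon of that acetyl group, with a methyl group and a doubly bonded oxygen on it. Now the changes. C9-C5 breaks and C2-C9 forms, which bonds the acetyl group to C2. O6-H6 breaks and O1-H6 forms, which bonds H6 to O1. C5-O6 rises to a double bond, and C2-O1 drops to a single bond. At the saddle point the reacting atoms O1, H6, O6, C5, C9 and C2 form a ring of six atoms. In the product, C2 bears two hydroxyl groups, and C5 is the carbon of an aldehyde group.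

The two barriers are taken from the minimum at the reactant end of the path; one level serves throughout, B3LYP-D3(BJ)/def2-SVP, for geometries and harmonic frequencies too; free energies are for an ideal gas at 1 atm, 298.15 K; in this class one molecule passes through the saddle point. Three terms lead from the electronic barrier to the free energy of activation: zero-point energy, thermal enthalpy, and minus the temperature times the entropy, each as a change. This step has an electronic barrier of 69.8 kcal/mol; in free energy it stands at 67.0 kcal/mol: a correction of -2.8 kcal/mol. Over 162 counted steps of the class: a median correction of -2.6 kcal/mol, -4.0 kcal/mol to -1.5 kcal/mol for four in five; this step's correction lies inside that range. With 2.6 kcal/mol taken off, the electronic barrier met the barrier in free energy within 1.4 kcal/mol in at least four of five counted steps; the same serves for a further step of the class. What the median correction gives here, 67.2 kcal/mol, misses the computed 67.0 kcal/mol by 0.2 kcal/mol: inside the margin.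

How often such an estimate holds was counted on some computed cases of the class; for further cases it may hold less often.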